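How do the four paths that join `[CH2:1]=[CH:3][C:7](=[CH2:2])F` and `O=C/[CH:4]=[CH:9]/c1ccco1` into a ring compare at their transition states, and how high is each barrier?

Two new carbon-carbon bonds have to form, either C1-C4 with C2-C9 or C1-C9 with C2-C4. In either case C3-C7 rises to a double bond, while C1-C3, C7-C2 and C4-C9 each drop to a single bond. The labels are those of `F[C:7]([CH:3]=[CH2:1])=[CH2:2]`, where C7 carries the fluorine, and `O=C/[CH:4]=[CH:9]/c1ccco1`, where C4 carries the aldehyde group and C9 the furan ring.

With C1-C4 and C2-C9, C7 and C4 end up opposite each other in the six-membered ring. This is the para pair of bonds, with the product `O=C[C@H:4]1[CH2:1][CH:3]=[C:7](F)[CH2:2][C@@H:9]1c1ccco1` on the endo para path and `O=C[C@@H:4]1[CH2:1][CH:3]=[C:7](F)[CH2:2][C@H:9]1c1ccco1` on the exo para path. These drawings are mirror images, and each path gives both enantiomers. With C1-C9 and C2-C4, C2 alone stands between C7 and C4. This is the meta pair, and endo meta and exo meta both lead to `O=C[C@H]1CC(F)=CC[C@@H]1c1ccco1`. Within each pair the same bonds change, and the names endo and exo tell the two paths apart. At all four transition states the reacting atoms form a ring of six atoms, and the aldehyde's carbonyl group is s-cis to the reacting double bond C4-C9.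

How far has each forming bond come at each transition state, how high is each barrier, and does any one path stand apart? To measure progress, bond orders are Wiberg bond orders in the IAO basis, at B3LYP-D3(BJ)/def2-SVP.

Take endo para, where C1-C4 and C2-C9 are the new bonds. C1-C4 has made 31% of its change in bond order at the transition state of the endo para path, and C2-C9 has made 41% of its change in bond order. On average the two forming bonds stand at 36% of their change in bond order. Energies are given in electronic energy at ωB97M-V/def2-TZVP//B3LYP-D3(BJ)/def2-SVP in the gas phase, unless something else is named, and a barrier is counted from the separated molecules. This transition state carries a 19.9 kcal/mol barrier in electronic energy above the separated molecules at ωB97M-V/def2-TZVP//B3LYP-D3(BJ)/def2-SVP in the gas phase on the endo para path.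

Exo meta makes the other pair, C1-C9 and C2-C4. C1-C9 has made 39% of its change in bond order at the transition state of the exo meta path, and C2-C4 has made 37% of its change in bond order. On average the two forming bonds stand at 38% of their change in bond order. The calculation gives this saddle point a 20.8 kcal/mol barrier in electronic energy above the separated molecules at ωB97M-V/def2-TZVP//B3LYP-D3(BJ)/def2-SVP in the gas phase on the exo meta path.

Endo meta shares C1-C9 and C2-C4 with exo meta. C1-C9 has made 40% of its change in bond order at the transition state of the endo meta path, and C2-C4 has made 34% of its change in bond order. On average the two forming bonds stand at 37% of their change in bond order. Its computed saddle point comes with a 19.9 kcal/mol barrier in electronic energy above the separated molecules at ωB97M-V/def2-TZVP//B3LYP-D3(BJ)/def2-SVP in the gas phase on the endo meta path.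

Exo para shares C1-C4 and C2-C9 with endo para. C1-C4 has made 33% of its change in bond order at the transition state of the exo para path, and C2-C9 has made 43% of its change in bond order. On average the two forming bonds stand at 38% of their change in bond order. In the optimised structure of this saddle point the calculation has a 19.6 kcal/mol barrier in electronic energy above the separated molecules at ωB97M-V/def2-TZVP//B3LYP-D3(BJ)/def2-SVP in the gas phase on the exo para path.

Now the four barriers side by side. The calculation finds a range of 1.2 kcal/mol between the lowest and the highest value of the barrier in electronic energy above the separated molecules at ωB97M-V/def2-TZVP//B3LYP-D3(BJ)/def2-SVP in the gas phase in the series. The barrier in electronic energy above the separated molecules at ωB97M-V/def2-TZVP//B3LYP-D3(BJ)/def2-SVP in the gas phase of the exo para path and that of the endo para path lie 0.3 kcal/mol apart, which counts as about the same, and the exo para path and the endo para path lie too close to name a winner. Turning to the meta paths, the barrier in electronic energy above the separated molecules at ωB97M-V/def2-TZVP//B3LYP-D3(BJ)/def2-SVP in the gas phase of the exo para path and that of the endo meta path lie 0.3 kcal/mol apart, which counts as about the same. For the exo pair, going from the exo meta path to the exo para path lowers the barrier in electronic energy above the separated molecules at ωB97M-V/def2-TZVP//B3LYP-D3(BJ)/def2-SVP in the gas phase by 1.2 kcal/mol, from 20.8 kcal/mol to 19.6 kcal/mol.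

What sets the transition states apart? One question is how evenly the two forming bonds move at each of them. In rising order of the synchronicity at the transition state: the endo para path, 0.87, and the exo para path, 0.87, and the endo meta path, 0.91, about the same; the exo meta path, 0.97. For the path with the pair C1-C9 and C2-C4 named exo meta, C1-C9 and C2-C4 are about equally far along at the transition state of the exo meta path.

Where do the saddle points stand along their paths? The transition state is early in all four paths.

There remain the products at the end of each path. For these, in rising order of the reaction energy in electronic energy between the separate, relaxed molecules of the two sides at ωB97M-V/def2-TZVP//B3LYP-D3(BJ)/def2-SVP in the gas phase: the endo meta path, -40.8 kcal/mol, and the exo meta path, -40.8 kcal/mol, and the exo para path, -40.5 kcal/mol, and the endo para path, -40.3 kcal/mol, about the same. The small gap between the enantiomeric para products can only come from the conformers computed.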